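`C[Si](C)(C)C[C:9](=O)[O:2]/[CH:8]=[CH:1]\[CH:4]=[N:3]\C>>C[Si](C)(C)C[C:9](=O)[N:3](C)/[CH:4]=[CH:1]\[CH:8]=[O:2]`

`C/[N:3]=[CH:4]/[CH:1]=[CH:8]\[O:2][C:9](=O)c1c(F)c(F)c(F)c(F)c1F>>C[N:3](/[CH:4]=[CH:1]\[CH:8]=[O:2])[C:9](=O)c1c(F)c(F)c(F)c(F)c1F`

The pair shown is made of two reactions of a single class: each time, from left to right as drawn, a 1,5-shift of an acyl group from oxygen to nitrogen.

Both members have the same chain of five atoms, O2, C8, C1, C4 and N3, with a methyl group on N3 and a carbonyl carbon, C9, that keeps its own oxygen on each side. On the left-hand side of each reaction stands an ester: C9 is bonded to O2, and the chain carries two double bonds, one between C8 and C1 and one between C4 and N3. On the right-hand side stands an amide: C9 is bonded to N3, and the chain ends at C8 in an aldehyde. Between the two sides, N3-C9 forms and O2-C9 breaks. C8-O2 rises to a double bond and C4-C1 rises to a double bond, while N3-C4 drops to a single bond and C1-C8 drops to a single bond. The one group changed is the group on C9: the (trimethylsilyl)methyl member has there a methylene carbon bearing a silicon atom with three methyl groups, and the pentafluorophenyl member has a carbon of a six-membered ring whose other five carbons each bear a fluorine atom. On each side of both reactions this group is attached directly to C9, an atom whose bonds change.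

Lower means further towards the negative; at 1.0 kcal/mol or less apart, two reaction energies are too close to call; the four numbers rest on the structures optimised at B3LYP-D3(BJ)/def2-SVP; gas phase and electronic energy are common to the four reaction energies; one definition serves both members: right-hand side less left-hand side, taken between the reactant and the product, each at its lowest located minimum. The reaction energies at B3LYP/def2-SVP are -2.6 kcal/mol (the (trimethylsilyl)methyl member) and -3.5 kcal/mol (the pentafluorophenyl member); neither is named as the lower, since 0.9 kcal/mol is too close to call. For the reaction energy at B3LYP-D3(BJ)/def2-SVP the calculation returns -6.1 kcal/mol for the (trimethylsilyl)methyl member and -9.4 kcal/mol for the pentafluorophenyl member: the pentafluorophenyl member is lower in reaction energy by 3.3 kcal/mol. On paper, the pentafluorophenyl member's reaction forwards and the (trimethylsilyl)methyl member's backwards add up to an exchange, whose energy is the pentafluorophenyl member's reaction energy less the (trimethylsilyl)methyl member's. From B3LYP/def2-SVP to B3LYP-D3(BJ)/def2-SVP, -3.5 kcal/mol is the shift of the (trimethylsilyl)methyl member's reaction energy and -5.9 kcal/mol that of the pentafluorophenyl member's; the difference was -0.9 kcal/mol and becomes -3.3 kcal/mol: a change of 2.4 kcal/mol. For 171 counted pairs from 150 reactions of the class, this change of level shifts a reaction energy by 2.9 kcal/mol and the difference within a pair by 0.6 kcal/mol, median sizes; in eight pairs out of ten the difference changes by at most 2.2 kcal/mol; 112 pairs can be ranked at B3LYP/def2-SVP, and at B3LYP-D3(BJ)/def2-SVP the ranking is unchanged in 101, reversed in none and lost, as too close, in 11; this pair was itself counted for the class. For one more pair from the class, the difference at B3LYP/def2-SVP serves as the estimate at B3LYP-D3(BJ)/def2-SVP, to within 2.2 kcal/mol eight times out of ten; of the 112 ranked pairs the ranking survives in 101; for a single reaction energy the median shift is 2.9 kcal/mol: at least twice a difference's 0.6 kcal/mol; agreement between the two settings is counted; the accuracy of either level is a separate matter. This pair: a change of 2.4 kcal/mol in the difference, outside the 2.2 kcal/mol that covers eight pairs in ten; and a ranking is possible at B3LYP-D3(BJ)/def2-SVP (the pentafluorophenyl member lower) but not at B3LYP/def2-SVP.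

How often such an estimate holds was counted on some computed cases of the class; for further cases it may hold less often.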